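`C=CCC[CH2:3][C:1](O)(O)[OH:4]`

C3-H4 has to be made, and O4-H4 and C1-C3 have to be broken, in `C=CCC[CH2:3][C:1](O)(O)[OH:4]>>O[C:1](O)=[O:4].C=CCC[CH3:3]`. What is called its class here: steps of two public data sets, computed anew, whose bonds form, break and change in order between the same elements and in the same pattern as this one's. The reactant, `C=CCC[CH2:3][C:1](O)(O)[OH:4]`, is an open chain of six carbon atoms. At one end of the chain stands a terminal carbon-carbon double bond; at the other stands C1, which bears three hydroxyl groups and is joined to the chain through C3. O4 is the oxygen atom of one of these hydroxyl groups, and H4 is the hydrogen atom on O4. The other two hydroxyl groups on C1 carry no label and are drawn with the same connections on both sides of the reaction. C3 is a methylene carbon: it bears two hydrogen atoms and is bonded to C1 and to the next methylene group of the chain. Two methylene groups lie between C3 and the double bond, and no atom of that double bond carries a label. Reactant and products are drawn without formal charges. One molecule gives two in this single step: H4 passes from O4 to C3, and C1-C3 breaks. The reacting atoms are C1, C3, H4 and O4, and at the saddle point they form a ring of four atoms. In carbonic acid, `[O:4]=[C:1](O)O`, C1-O4 rises to a double bond, and C1 bears that oxygen and the two unlabelled hydroxyl groups. In the pentene, `C=CCC[CH3:3]`, the new bond C3-H4 makes C3 a methyl carbon at the end of the chain. Both barriers are electronic energies in the gas phase, counted from the minimum at the reactant end of the path, on geometries from B3LYP-D3(BJ)/def2-SVP. The barrier of this step: 72.7 kcal/mol at B3LYP/def2-SVP; 72.2 kcal/mol at B3LYP-D3(BJ)/def2-SVP; the move, -0.5 kcal/mol. Among the 194 steps of its class computed alike the median move is 0.0 kcal/mol; between -0.4 kcal/mol and +0.4 kcal/mol lie eight of ten: this step lies under the lower end of that span. The class's median move, 0.0 kcal/mol, is small: what counts on a next step of this class computed alike is the allowance: the barrier at B3LYP/def2-SVP with the median added came within 0.4 kcal/mol of the barrier at B3LYP-D3(BJ)/def2-SVP in eight of ten or more of these steps. On this step itself 72.7 kcal/mol with the median added gives 72.7 kcal/mol, 0.5 kcal/mol from the 72.2 kcal/mol at B3LYP-D3(BJ)/def2-SVP: outside that allowance; without the median added the miss is 0.5 kcal/mol; this step is one of the 194 steps counted.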